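The ylide `[CH2-:9]/[N+:5](C)=[CH:1]\C#N` carries a methyl group on N5, an unsubstituted methylene end at C9 and a cyano group on C1. The alkene `C/[CH:7]=[CH:3]/C=O` bears the aldehyde group on C3 and a methyl group on C7. In the product `C[C@H:7]1[C@H:3](C=O)[CH2:9][N:5](C)[C@H:1]1C#N` C1 is joined to C7 and C9 to C3, so a five-membered ring containing nitrogen closes. The new bonds are C1-C7 and C9-C3, and the transition state considered is the endo one, with the aldehyde carbonyl group s-cis to the reacting double bond beside it.

From the structures alone, the forecaster reasoned that a cyano group on the ylide should make it less reactive than an unsubstituted one. The methyl group on C7 was expected to slow bond formation at that carbon further. The forecaster thought that the endo arrangement would give back some of this cost, and it reasoned that the approach of the methyl-bearing carbon to C1 would cancel part of that gain. For the reaction energy, the forecaster argued that the exchange of two pi bonds for two sigma bonds should repay the conjugation given up in both partners.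

A convention is needed at this point: barriers are counted from the separated molecules; unless something else is named they are given in electronic energy, in the gas phase, at ωB97M-V/def2-TZVP//B3LYP-D3(BJ)/def2-SVP. For the saddle point the calculation gives a -3.5 kcal/mol barrier in electronic energy above the separated molecules at ωB97M-V/def2-TZVP//B3LYP-D3(BJ)/def2-SVP in the gas phase. On the height of this point, the blind forecast of 11.0 kcal/mol for the barrier in electronic energy above the separated molecules at ωB97M-V/def2-TZVP//B3LYP-D3(BJ)/def2-SVP in the gas phase lies 14.5 kcal/mol over the calculated value. The ring closure itself has a reaction energy in electronic energy between the separate, relaxed molecules of the two sides at ωB97M-V/def2-TZVP//B3LYP-D3(BJ)/def2-SVP in the gas phase that comes to -60.0 kcal/mol. The blind forecast of -36.0 kcal/mol for the reaction energy in electronic energy between the separate, relaxed molecules of the two sides at ωB97M-V/def2-TZVP//B3LYP-D3(BJ)/def2-SVP in the gas phase lies 24.0 kcal/mol over the calculated value.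

The same saddle point can be quoted in other kinds of energy. With vibrations included at their zero-point level, one obtains a -1.3 kcal/mol barrier in electronic energy with zero-point energy above the separated molecules at ωB97M-V/def2-TZVP//B3LYP-D3(BJ)/def2-SVP in the gas phase. The enthalpy of activation is the difference in enthalpy between the transition state and the starting molecules, thermal energy of motion included. Here it appears as a -2.2 kcal/mol barrier in enthalpy above the separated molecules at ωB97M-V/def2-TZVP//B3LYP-D3(BJ)/def2-SVP in the gas phase. Next comes a 12.5 kcal/mol barrier in free energy (harmonic, 1 atm) above the separated molecules at ωB97M-V/def2-TZVP//B3LYP-D3(BJ)/def2-SVP in the gas phase. Treating the low modes after Grimme leaves a 12.5 kcal/mol barrier in free energy (low modes after Grimme, 1 atm) above the separated molecules at ωB97M-V/def2-TZVP//B3LYP-D3(BJ)/def2-SVP in the gas phase. A change of standard state yields a 10.6 kcal/mol barrier in free energy (harmonic, 1 M) above the separated molecules at ωB97M-V/def2-TZVP//B3LYP-D3(BJ)/def2-SVP in the gas phase.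

The level of theory is the next variable: with the saddle point and the minima on both sides kept as optimised at B3LYP-D3(BJ)/def2-SVP, the barrier in electronic energy above the separated molecules in the gas phase comes to -7.3 kcal/mol at B3LYP-D3(BJ)/def2-SVP, -5.6 kcal/mol at M06-2X/6-311+G(d,p), -4.8 kcal/mol at PBE0-D3(BJ)/def2-TZVP and -3.5 kcal/mol at ωB97M-V/def2-TZVP. Taken singly, set against B3LYP-D3(BJ)/def2-SVP, M06-2X/6-311+G(d,p)//B3LYP-D3(BJ)/def2-SVP raises the barrier, counted from the separated molecules, by 1.7 kcal/mol, both in electronic energy in the gas phase. Likewise, set against B3LYP-D3(BJ)/def2-SVP, PBE0-D3(BJ)/def2-TZVP//B3LYP-D3(BJ)/def2-SVP raises the barrier, counted from the separated molecules, by 2.5 kcal/mol, both in electronic energy in the gas phase.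

The medium remains. For toluene, going from the gas phase to a conductor-like polarizable continuum model of toluene at B3LYP-D3(BJ)/def2-SVP, in electronic energy, raises the barrier, counted from the separated molecules, by 2.0 kcal/mol, and going from the gas phase to the SMD (solvation model based on density) continuum model of toluene at B3LYP-D3(BJ)/def2-SVP, in electronic energy, raises the barrier, counted from the separated molecules, by 2.9 kcal/mol. For acetonitrile, going from the gas phase to a conductor-like polarizable continuum model of acetonitrile at B3LYP-D3(BJ)/def2-SVP, in electronic energy, raises the barrier, counted from the separated molecules, by 3.9 kcal/mol, and going from the gas phase to the SMD (solvation model based on density) continuum model of acetonitrile at B3LYP-D3(BJ)/def2-SVP, in electronic energy, raises the barrier, counted from the separated molecules, by 4.2 kcal/mol.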